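`N#C[C:10]#[N+:7][CH-:6][C:8]1=[C:1]([CH3:5])CCCC1`

What does swapping the ethyl group on C10 for a cyano group do to this hydrogen shift?

Good question, and the drawings are the place to begin. The cyano member is `N#C[C:10]#[N+:7][CH-:6][C:8]1=[C:1]([CH3:5])CCCC1>>N#C/[CH:10]=[N:7]/[CH:6]=[C:8]1/CCCC[C:1]1=[CH2:5]`, and the ethyl member is `CC[C:10]#[N+:7][CH-:6][C:8]1=[C:1]([CH3:5])CCCC1>>CC/[CH:10]=[N:7]/[CH:6]=[C:8]1/CCCC[C:1]1=[CH2:5]`. Read the labels in each. C5 is a methyl carbon on the ring atom C1, and C10 is the carbon at the far end of the chain through C6 and N7. As drawn, C10 has a triple bond to N7, N7 carries the formal positive charge and C6 the formal negative one. H5 moves from C5 to C10: H5-C5 breaks and H5-C10 forms. In the drawn product, C5-C1 rises to a double bond, C8-C6 rises to a double bond, C1-C8 drops to a single bond and N7-C10 drops to a double bond.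

Now locate your change. The cyano or ethyl group sits directly on C10, an atom that gains a bond in this step. Everything else in the two drawings is identical.

That leaves several open questions. How high is each barrier? How far has each bond come at the transition state? What charge sits on C10 there? Where does each reaction end?

Take the energies to begin with. What follows is electronic energy at ωB97M-V/def2-TZVP on geometries from B3LYP-D3(BJ)/def2-SVP in the gas phase, with each barrier counted from the reactant at its lowest located minimum, wherever nothing else is named. From the ethyl member to the cyano member the barrier in electronic energy above the reactant at its lowest located minimum at ωB97M-V/def2-TZVP//B3LYP-D3(BJ)/def2-SVP in the gas phase goes up by 1.8 kcal/mol, from 16.6 kcal/mol to 18.4 kcal/mol.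

Next, look inside each transition state. By bond order is meant the Wiberg bond order in the IAO basis, by charge the IAO charge, at B3LYP-D3(BJ)/def2-SVP. The group stands on C10, and the bond to ask about is H5-C10, then H5-C5. How do those two compare in each member? At the transition state of the cyano member, H5-C5 and H5-C10 are about equally far along. H5-C5 and H5-C10 are about equally far along at the transition state of the ethyl member. And where on the path does the saddle point lie? The transition state is central in both members.

Set the two members side by side, and the two members are about the same in the share of its change in bond order that H5-C10 has made, the share of its change in bond order that H5-C5 has made, the charge on H5 and the charge on C5, all at the transition state. Now turn to C10 itself, the atom that carries your group. The charge on C10 at the transition state of the cyano member, -0.03 e, is more negative than that at the transition state of the ethyl member, 0.02 e.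

Where does each reaction end? The reaction energy in electronic energy between the reactant and the product, each at its lowest located minimum at ωB97M-V/def2-TZVP//B3LYP-D3(BJ)/def2-SVP in the gas phase for the ethyl member, -25.3 kcal/mol, is lower than that for the cyano member, -21.9 kcal/mol.

Finally, back to the two barriers: the barrier in electronic energy above the reactant at its lowest located minimum at B3LYP-D3(BJ)/def2-SVP in the gas phase for the ethyl member, 13.9 kcal/mol, is lower than that for the cyano member, 15.6 kcal/mol.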